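Student: How far apart do the 2-furyl member and the cyclopropyl member of this ring-forming reaction stand, and what else differs between them?

Tutor: Let us start with the two reactions as drawn, the 2-furyl member `C[C:9]#[N+:2][CH2-:1].C[C:6](C)=[N:7]c1ccco1>>C[C:9]1=[N:2][CH2:1][N:7](c2ccco2)[C:6]1(C)C` and the cyclopropyl member `C[C:9]#[N+:2][CH2-:1].C[C:6](C)=[N:7]C1CC1>>C[C:9]1=[N:2][CH2:1][N:7](C2CC2)[C:6]1(C)C`. Read the labels slowly, atom by atom. The partner `[CH2-:1][N+:2]#[C:9]C` is the same in both, and also in the two other members of the series, the methoxymethyl member and the 3-furyl member. It is a chain of three labelled atoms: the methylene end C1, then N2, then C9, which carries a methyl group. Its formal charges stand on C1, negative, and on N2, positive. The other partner has a double bond between C6 and N7, with two methyl groups on C6 and the varied group on N7.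

Now for what happens in every member. Two bonds form: C9-C6 and C1-N7. C6-N7 drops to a single bond, and N2-C9 drops from a triple to a double bond. Each product, such as `C[C:9]1=[N:2][CH2:1][N:7](c2ccco2)[C:6]1(C)C`, holds a five-membered ring. Walk round it and you pass N7, C1, N2, C9 and C6, then return to N7.

What differs sits directly on N7, one of the atoms that takes up a new bond. In the 2-furyl member `C[C:6](C)=[N:7]c1ccco1` and the 3-furyl member `C[C:6](C)=[N:7]c1ccoc1`, N7 is bonded to a carbon of a five-membered ring holding one oxygen. In the 2-furyl member that carbon is bonded to the ring oxygen; in the 3-furyl member a ring carbon stands between them. In the methoxymethyl member `COC[N:7]=[C:6](C)C` and the cyclopropyl member `C[C:6](C)=[N:7]C1CC1`, N7 is bonded to a carbon with no double bond: a methylene carrying a methoxy group in one, a carbon of a three-membered ring in the other.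

That leaves two open questions. How high is each barrier, and which other quantity changes along with it?

First, a word on the footing: unless something else is named, an energy here is an electronic energy at ωB97M-V/def2-TZVP on geometries from B3LYP-D3(BJ)/def2-SVP in the gas phase and a barrier is counted from the separated molecules. Across the four members the calculation finds a range of 3.9 kcal/mol between the lowest and the highest value of the barrier in electronic energy above the separated molecules at ωB97M-V/def2-TZVP//B3LYP-D3(BJ)/def2-SVP in the gas phase in the series. In full, in rising order of the barrier in electronic energy above the separated molecules at ωB97M-V/def2-TZVP//B3LYP-D3(BJ)/def2-SVP in the gas phase: the 2-furyl member, 4.3 kcal/mol; the methoxymethyl member, 5.4 kcal/mol, and the 3-furyl member, 6.0 kcal/mol, about the same; the cyclopropyl member, 8.2 kcal/mol.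

To follow the bonds along the path we need a measure: bond orders are Wiberg bond orders in the IAO basis, at B3LYP-D3(BJ)/def2-SVP. How far have the new bonds come at the saddle point? The transition state is early in all four members. For the pair you asked about, the two forming bonds have made 26% of their change in bond order on average at the transition state of the 2-furyl member, and the two forming bonds have made 25% of their change in bond order on average at the transition state of the cyclopropyl member.

How evenly do the two new bonds change? In rising order of the synchronicity at the transition state: the 2-furyl member, 0.58; the 3-furyl member, 0.75; the methoxymethyl member, 0.86, and the cyclopropyl member, 0.87, about the same. The 2-furyl member has a fact of its own here: C9-C6 is further along than C1-N7 at the transition state of the 2-furyl member.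

Now the distances, beginning with the bond at C9. In rising order of the length of C9-C6 at the transition state: the 2-furyl member, 2.12 Å; the 3-furyl member, 2.21 Å; the methoxymethyl member, 2.27 Å, and the cyclopropyl member, 2.30 Å, about the same. Does that distance go along with the barrier here?

Among the four members, in every pair that differs in both, the lower barrier in electronic energy above the separated molecules at ωB97M-V/def2-TZVP//B3LYP-D3(BJ)/def2-SVP in the gas phase goes with the shorter C9-C6 distance at the transition state; in one further pair the barrier differs though that distance does not.

The other new bond is C1-N7. In rising order of the length of C1-N7 at the transition state: the cyclopropyl member, 2.38 Å, and the methoxymethyl member, 2.38 Å, about the same; the 3-furyl member, 2.47 Å; the 2-furyl member, 2.67 Å. Does this distance go along with the barrier as well?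

Among the four members, in every pair that differs in both, the lower barrier in electronic energy above the separated molecules at ωB97M-V/def2-TZVP//B3LYP-D3(BJ)/def2-SVP in the gas phase goes with the longer C1-N7 distance at the transition state; in one further pair the barrier differs though that distance does not.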